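`CC(C)C[C@@H:1]([CH:4]=[CH2:5])[N+:2](C)(C)[O-:9]`

C5-O9 forms and C1-N2 breaks. Those are the two bonds to keep in mind, one made and one lost. The carbon-carbon double bond shifts as well: C4-C1 rises to a double bond and C5-C4 drops to a single bond.

Reactant with labels: `CC(C)C[C@@H:1]([CH:4]=[CH2:5])[N+:2](C)(C)[O-:9]`. Product with labels: `CC(C)C/[CH:1]=[CH:4]\[CH2:5][O:9][N:2](C)C`.

Reading the reactant: C1 carries a hydrogen, the isobutyl side chain, the vinyl group made of C4 and C5, and N2. N2 holds two methyl groups and O9, with a formal plus charge on N2 and a formal minus charge on O9. C5 and O9 share no bond in the reactant; they are linked through C4, C1 and N2. Reading the product: O9 sits between N2 and C5, N2 is neutral and keeps its two methyl groups, and the double bond lies between C1 and C4, drawn cis. C1 is a stereocentre in the reactant and an alkene carbon in the product.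

Open questions for this step. Where on the path does the transition state lie? How high is the barrier? Do the two bonds change together, or one after the other? And where does the product end of the path stand in energy against the reactant end?

Two conventions for these notes. What follows is electronic energy at B3LYP-D3(BJ)/def2-SVP in the gas phase wherever nothing else is named, with each barrier counted from the minimum at the reactant end of the path. By bond order is meant the Wiberg bond order in the IAO basis, by charge the IAO charge.

Two distances carry the story, C5-O9 and C1-N2. In the calculation, at 1% of the stretch of the path in which the bonds change the electronic energy at B3LYP-D3(BJ)/def2-SVP in the gas phase is 4.8 kcal/mol above the minimum at the reactant end of the path, with C5-O9 at 2.74 Å (bond order 0.04), C1-N2 at 1.65 Å (0.78).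

Next, the top of the path. The transition state lies at 52% of the stretch of the path in which the bonds change, and judged by how far the bond changes have come, the transition state is central. The same two distances are the ones to read at that saddle point: at 52% of the stretch of the path in which the bonds change the electronic energy at B3LYP-D3(BJ)/def2-SVP in the gas phase is 11.2 kcal/mol above the minimum at the reactant end of the path, with C5-O9 at 2.23 Å (bond order 0.29), C1-N2 at 2.23 Å (0.32). Comparing the two bonds there, at the transition state, C5-O9 is less advanced than C1-N2.

The height of the saddle point is the number to note down now. The climb comes out as a barrier of 11.2 kcal/mol in electronic energy above the minimum at the reactant end of the path at B3LYP-D3(BJ)/def2-SVP in the gas phase. Right beside it goes a barrier of 21.8 kcal/mol in electronic energy above the minimum at the reactant end of the path at ωB97M-V/def2-TZVP//B3LYP-D3(BJ)/def2-SVP in the gas phase.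

Now for the sequence of the two bonds. Along the path C1-N2 changes before C5-O9. On the stretch itself, C1-N2 is half changed at 39% of the stretch of the path in which the bonds change, and C5-O9 is half changed at 67% of that stretch. Along the path the bonds change in one stage.

Then comes the product end of the stretch, with the same two distances to read: at 97% of the stretch of the path in which the bonds change the electronic energy at B3LYP-D3(BJ)/def2-SVP in the gas phase is 2.9 kcal/mol below the minimum at the reactant end of the path, with C5-O9 at 1.49 Å (bond order 0.88), C1-N2 at 2.58 Å (0.04).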